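Start with the two molecules still apart and every bond as drawn. One is the diazo ketone `CC(=O)[CH:5]=[N+:4]=[N-:3]`: an acetyl group hangs on C5, C5 is double-bonded to N4, and N4 carries the formal positive charge next to the terminal N3, which carries the negative one. The other is the enol ether `CCO[C:8](C)=[CH2:9]`, whose double bond runs between C8 and C9. C8 bears the ethoxy group and a methyl group; C9 is a plain methylene end.

The product is `CCO[C@@:8]1(C)[N:3]=[N:4][C@H:5](C(C)=O)[CH2:9]1`, a five-membered ring. Reading around it: C8, N3, N4, C5, C9 and back to C8. So two new bonds are needed. C5-C9 forms, joining the carbon next to the ketone to the methylene end. N3-C8 forms, joining the terminal nitrogen to the carbon that holds the ethoxy group. Inside the old fragments, C5-N4 drops to a single bond and C9-C8 drops to a single bond. The two nitrogens stay joined and end up as the double bond of the ring. At the transition state the reacting atoms form a ring of five atoms, and the acetyl carbonyl group is s-cis to the C5-N4 bond.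

That leaves the questions a chemist wants settled. How high is the climb? Where along the bond changes does the top lie? Do the two new bonds close in one go, or does something sit between them? How far has each come at the top?

Two conventions are needed for what comes next. On the energies, barriers are counted from the complex of the two partners; unless something else is named they are given in electronic energy, in the gas phase, at B3LYP-D3(BJ)/def2-SVP. On the bonds, the bond orders are of Wiberg's kind, in the IAO basis and the charges are IAO charges.

Now walk the path from the reactant end, watching the two gaps that have to close, the one from C5 to C9 and the one from N3 to C8. The calculation finds that at 3% of the stretch of the path in which the bonds change the electronic energy at B3LYP-D3(BJ)/def2-SVP in the gas phase is 15.4 kcal/mol above the complex of the two partners, with C5-C9 at 2.59 Å (bond order 0.06), N3-C8 at 2.55 Å (0.06).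

The next thing to look for is the top of the hill. According to the computed path, the transition state comes at 38% of the stretch of the path in which the bonds change. Its height comes out as a 26.5 kcal/mol barrier in electronic energy above the complex of the two partners at B3LYP-D3(BJ)/def2-SVP in the gas phase. A second energy evaluation on the same geometry returns a 29.0 kcal/mol barrier in electronic energy above the complex of the two partners at ωB97M-V/def2-TZVP//B3LYP-D3(BJ)/def2-SVP in the gas phase.

What about the character of that top? Judged by how far the bond changes have come, the transition state is early. As for the two new bonds there, at the transition state, C5-C9 and N3-C8 are about equally far along. On the question of whether anything sits between them, along the path the bonds change in one stage.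

What remains is the product end, where the ring atoms have settled close to their final places. Look again at the same two distances and at the energy against the starting complex: at 96% of the stretch of the path in which the bonds change the electronic energy at B3LYP-D3(BJ)/def2-SVP in the gas phase is 9.5 kcal/mol below the complex of the two partners, with C5-C9 at 1.57 Å (bond order 0.96), N3-C8 at 1.67 Å (0.83).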